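Start with what the forecaster could see, and what it could not. It had the two structures, the bonds that change, the level, the medium and the question, and it had no number from the calculation. You get the same view: `O=c1o[cH:2][cH:7][cH:1][c:4]1F.C[C:8]#[C:5]C=O>>C[C:8]1=[C:5](C=O)[C@:4]2(F)C(=O)O[C@H:2]1[CH:7]=[CH:1]2`. The step drawn here, read from left to right, is a Diels-Alder reaction of a 2-pyrone with an alkyne. Partner A is `O=c1o[cH:2][cH:7][cH:1][c:4]1F`, which bears C1, C2, C4 and C7, and partner B is `C[C:8]#[C:5]C=O`, which bears C5 and C8.

Read the drawing with me. Where do the atoms sit? C2 is bonded to the ring oxygen, and C4 carries the fluorine next to the lactone carbonyl. C8 carries the methyl group, and C5 carries the aldehyde group. Two bonds form, C4-C5 and C2-C8. In the ring, C1-C7 rises to a double bond, while C4-C1 and C7-C2 drop to single bonds. The triple bond C5-C8 is drawn double in the product.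

What would you reason from that picture? The forecaster reasoned, mistakenly, that the ring oxygen would push electron density onto C2, when that oxygen in fact donates to C7 and C4. It reasoned, on the same mistaken picture, that the lactone carbonyl and the fluorine would make C4 the poorer donor, though the carbonyl in fact makes C2 the electrophilic end of the diene. It expected the aldehyde group to withdraw from C5 and to leave C8 as the electrophilic site. On the forecaster's premises, the main contact should be C2 with C8, and C4-C5 should lag behind it. The forecaster concluded that C2-C8 would be the shorter of the two at the saddle point, with C4-C5 stretched beyond it. From those two lengths it concluded that the transition state would be central.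

How high should the climb be? The forecaster reasoned that the pyrone would pay a price for losing its partial ring delocalization. It expected the alkyne to have to bend both substituents back. Those two costs should set the barrier above the encounter complex.

So what happens when the same structures go into the calculation? The path runs in one stage.

Take the saddle point. Its optimised geometry has C4-C5 measuring 2.38 Å at the transition state. The forecast of 2.48 Å for C4-C5 was 0.10 Å too long, which counts as a hit. The other new bond comes in with C2-C8 measuring 2.07 Å. The forecast of 2.18 Å for C2-C8 was 0.11 Å too long, which counts as a hit. Where do these two bonds end up? You then read C4-C5 measuring 1.53 Å at the product end of the path and C2-C8 measuring 1.53 Å.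

Lengths are one measure, and you can also ask how far the bonding has come. By bond order is meant the Wiberg bond order in the IAO basis, by charge the IAO charge, at B3LYP-D3(BJ)/def2-SVP. Inside partner A, you find a C1-C7 bond order of 1.44 at the transition state, a C4-C1 bond order of 1.38 and a C7-C2 bond order of 1.34. Partner B contributes a C5-C8 bond order of 2.31. The two new bonds show a C4-C5 bond order of 0.24 and a C2-C8 bond order of 0.41. C4-C5 has covered 25% of the way to its product bond order, and C2-C8 has covered 42% of the way to its product bond order. The two forming bonds have made 33% of their change in bond order on average, with a synchronicity of 0.75 at the transition state. The blind forecast that the transition state would be central does not hold: the saddle point is early.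

What about charge passing between the pair? Partner A has given up 0.04 e of charge at the transition state, and partner B has taken up 0.04 e of charge at the transition state. On the orbital side, the gap from the HOMO of partner A to the LUMO of partner B at B3LYP-D3(BJ)/def2-SVP, 5.0 eV, is smaller than the gap from the HOMO of partner B to the LUMO of partner A at B3LYP-D3(BJ)/def2-SVP, 5.4 eV.

Now the energy. What follows is electronic energy at ωB97X-D/def2-TZVP on geometries from B3LYP-D3(BJ)/def2-SVP in the gas phase wherever nothing else is named, with each barrier counted from the complex of the two partners. Begin with the price of deforming the two molecules and the return from their contact: the 19.4 kcal/mol of electronic energy to distort partner A, the 14.7 kcal/mol of electronic energy to distort partner B and the electronic interaction energy of -17.5 kcal/mol between them add up to the barrier of 16.6 kcal/mol in electronic energy above the separated molecules at B3LYP-D3(BJ)/def2-SVP in the gas phase. Set beside it stands a barrier in electronic energy above the complex of the two partners at B3LYP-D3(BJ)/def2-SVP in the gas phase that comes to 23.8 kcal/mol. The depth of the complex is no sharp number here: in a double-zeta basis close partners borrow each other's basis functions, and that lowers both the complex and the transition state by a few kcal/mol against the separated molecules. Does a continuum medium move the barrier counted from the separated molecules? Going from the gas phase to the SMD (solvation model based on density) continuum model of toluene at B3LYP-D3(BJ)/def2-SVP, in electronic energy, moves the barrier, counted from the separated molecules, by 0.6 kcal/mol, which counts as about the same, and going from the gas phase to the SMD (solvation model based on density) continuum model of acetonitrile at B3LYP-D3(BJ)/def2-SVP, in electronic energy, moves the barrier, counted from the separated molecules, by 0.2 kcal/mol, which counts as about the same.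

Over the whole step, the path carries a reaction energy in electronic energy between the minima at the two ends of the path at ωB97X-D/def2-TZVP//B3LYP-D3(BJ)/def2-SVP in the gas phase that comes to -32.9 kcal/mol. And how high is the climb in the end? The step has a barrier in electronic energy above the complex of the two partners at ωB97X-D/def2-TZVP//B3LYP-D3(BJ)/def2-SVP in the gas phase that comes to 28.0 kcal/mol. The blind forecast of 24.0 kcal/mol for the barrier in electronic energy above the complex of the two partners at ωB97X-D/def2-TZVP//B3LYP-D3(BJ)/def2-SVP in the gas phase was 4.0 kcal/mol too low.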